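The question: in the step `Fc1ccc(/[CH:7]=[S+:1]/[O-:8])cc1.CS[CH:4]=[CH2:5]>>CS[C@@H:4]1[C@H:7](c2ccc(F)cc2)[S:1][O:8][CH2:5]1`, which bonds change at the reacting atoms, and how high is the barrier of this step?

Start with the groups. In `Fc1ccc(/[CH:7]=[S+:1]/[O-:8])cc1`, C7 carries one hydrogen and a fluorophenyl ring, with the fluorine para to C7, and C7 is double-bonded to S1. S1 bears a formal positive charge and is joined to O8, which bears a formal negative charge. C7, S1 and O8 therefore make a chain of three atoms, with C7 and O8 as its two ends. In `CS[CH:4]=[CH2:5]`, C4 carries a methylthio group and one hydrogen, and it is double-bonded to C5, a methylene end. The sulfur of the methylthio group and the fluorine of the aryl ring stand outside the bonds that change.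

Now compare both ends of each partner with the product as drawn, `CS[C@@H:4]1[C@H:7](c2ccc(F)cc2)[S:1][O:8][CH2:5]1`. C7-C4 forms, so the carbon with the aryl ring comes to stand next to the carbon with the methylthio group. O8-C5 forms, so the methylene end comes to rest on oxygen. C7-S1 drops to a single bond, and C4-C5 drops to a single bond. The ring of the product runs C4, C7, S1, O8, C5, five atoms with sulfur and oxygen adjacent. The formal charges on S1 and O8 are gone from the drawn product, and C4 and C7 are its two stereocentres. All of this happens in one step. At the saddle point the reacting atoms form a ring of five atoms, and the shape is endo.

No structure was relaxed in a solvent: each number there rests on single points at the gas-phase geometries and is set against the gas phase; energies are electronic, at B3LYP-D3(BJ)/def2-SVP, the barrier counted from the complex of the two partners; 0.5 kcal/mol or less counts as about the same. The calculation finds a barrier of 15.7 kcal/mol in the gas phase for this step. For acetonitrile, the conductor-like model raises the barrier by 1.8 kcal/mol; SMD raises it by 1.0 kcal/mol. For toluene, the conductor-like model raises the barrier by 0.9 kcal/mol; SMD raises it by 0.2 kcal/mol: the second counts as about the same as in the gas phase. In the conductor-like model the barrier comes out 0.9 kcal/mol higher in acetonitrile than in toluene. Charges are IAO charges. The labelled atoms are S1, O8 and C7 of the first partner and C4 and C5 of the second: C7-C4 and O8-C5 form, C7-S1 and C4-C5 drop to single bonds, and O8-S1 is drawn as a single bond on both sides. The labelled atoms bear 0.54 e less charge, whatever its sign, at the transition state than at the reactant end of the path. In every 100 steps computed alike whose labelled atoms bear over 0.10 e less charge, signs aside, at the transition state, acetonitrile in the conductor-like model lowers the barrier in 31, raises it in 34 and leaves it about the same in 35: this step belongs to the 34 with the higher barrier; in SMD acetonitrile raises this step's barrier. Oxidised sulfur needs a larger basis than def2-SVP. With the geometries unchanged, a better level, ωB97M-V/def2-TZVP, gives this step a gas-phase barrier of 24.3 kcal/mol.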